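Start at the reacting atoms. `N[CH2:4][CH2:1][OH:5]` is ethanolamine: C1 carries the hydroxyl oxygen O5, O5 carries H5, and the neighbouring carbon C4 carries a primary amino group. Both carbons are methylene carbons, with two hydrogens each. `C[C:8](C)=[NH:2]` is the imine of acetone: C8 carries two methyl groups and is double-bonded to N2, and N2 has one hydrogen of its own. The whole step as drawn: `N[CH2:4][CH2:1][OH:5].C[C:8](C)=[NH:2]>>[O:5]=[CH2:1].C[C:8](C)([NH2:2])[CH2:4]N`. Its class: steps of two public data sets, computed anew, in which bonds between the same elements form, break and change their order in the same pattern.

Now the bookkeeping, label by label. Two bonds form and two break. C4-C8 forms, joining the amino-bearing methylene carbon of ethanolamine to the imine carbon. N2-H5 forms, putting the hydroxyl hydrogen on the imine nitrogen. C1-C4 breaks, which splits the carbon backbone of ethanolamine. O5-H5 breaks, which takes the hydroxyl group's hydrogen away from oxygen. C1-O5 rises to a double bond, and C8-N2 drops to a single bond. The amino group on C4 and the two methyl groups on C8 appear in none of these changes. At the saddle point the reacting atoms form a ring of six atoms: C1, O5, H5, N2, C8 and C4.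

Out come formaldehyde, `[O:5]=[CH2:1]`, and a diamine, `C[C:8](C)([NH2:2])[CH2:4]N`, whose C8 now bears N2 as an amino group with two hydrogens, beside the two methyl groups and C4.

Gas phase, electronic energies, barriers from the separated molecules; the geometries come from B3LYP-D3(BJ)/def2-SVP. This step's barrier is 68.0 kcal/mol at M06-2X/def2-TZVP and 68.7 kcal/mol at ωB97M-V/def2-TZVP: it moves by +0.7 kcal/mol. The class's own record, 130 steps computed alike: a median move of +0.6 kcal/mol, eight of ten from -0.6 kcal/mol to +1.4 kcal/mol: this step lies inside that span. The barrier at M06-2X/def2-TZVP with the class's median added came within 1.2 kcal/mol of the barrier at ωB97M-V/def2-TZVP in eight of ten or more of these steps: allow for as much on a next step of the class. For this step the sum is 68.6 kcal/mol and the barrier at ωB97M-V/def2-TZVP 68.7 kcal/mol: 0.1 kcal/mol apart, within the allowance; without the median added the miss is 0.7 kcal/mol; this step is itself among the 130 steps counted.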